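The ring of five reacting atoms at the transition state of `C/[N:2]=[N+:4](\C)[N-:5]C(=O)C(F)(F)F.c1cc([C:9]#[CH:8])ccn1>>C[N:2]1[N:4](C)[N:5](C(=O)C(F)(F)F)[C:9](c2ccncc2)=[CH:8]1` holds every bond that changes in this step. Its members are N2, N4 and N5 from one reactant and C8 and C9 from the other, and N2 closes the circle through C8.

What does the nitrogen reactant bring? `C/[N:2]=[N+:4](\C)[N-:5]C(=O)C(F)(F)F` is an open chain of three nitrogens. N2 carries a methyl group and is drawn with a double bond to N4. N4 carries the second methyl group and the formal positive charge. N5 carries the formal negative charge and a trifluoroacetyl group, bonded through its carbonyl carbon.

What does the other reactant bring? `[CH:8]#[C:9]c1ccncc1` is a pyridine ring with an alkyne on the ring carbon opposite the ring nitrogen. C9 is the alkyne carbon bonded to the pyridine ring, and C8 is the terminal alkyne carbon, which carries a hydrogen.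

Which ends meet? The two ends of the nitrogen chain reach the two alkyne carbons, and two bonds form. In the new bond N2-C8, the methyl-bearing end of the chain joins the terminal carbon. In the new bond N5-C9, the acylated end joins the carbon that bears the pyridine ring.

What stands at the end of the step? `C[N:2]1[CH:8]=[C:9](c2ccncc2)[N:5](C(=O)C(F)(F)F)[N:4]1C` is a five-membered ring of three nitrogens in a row and two carbons. N2-N4 drops to a single bond, and C8-C9 drops to a double bond. The drawing shows no formal charge on N4 or N5 any more. Every atom of both reactants stays in this one ring compound, with methyl groups on N2 and N4, the trifluoroacetyl group on N5, the pyridine ring on C9 and the hydrogen on C8.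

How high is the barrier of this step, and what becomes of it from one setting to the next?

Each number in a solvent rests on single points at the gas-phase geometries, in electronic energy at B3LYP-D3(BJ)/def2-SVP, and is set against the gas phase; the barrier is counted from the complex of the two partners; up to 0.5 kcal/mol counts as about the same. The calculation gives this step a barrier of 14.4 kcal/mol in the gas phase. In the conductor-like model acetonitrile leaves the barrier unchanged to the tenth of a kcal/mol and toluene raises it by 0.1 kcal/mol: both count as about the same as in the gas phase. In SMD acetonitrile leaves the barrier unchanged to the tenth of a kcal/mol and toluene lowers it by 0.1 kcal/mol: both count as about the same as in the gas phase. For each solvent the two continuum models, the conductor-like one and SMD, give barriers within 0.5 kcal/mol of each other.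

What do the atoms of the ring show at the saddle point?

The charges are IAO charges. The labelled atoms are N2, N4 and N5 of the nitrogen chain and C8 and C9 of the alkyne; at them N2-C8 and N5-C9 form, N2-N4 drops to a single bond, C8-C9 drops to a double bond, and N4-N5 is drawn single on both sides. At the transition state the labelled atoms bear 0.28 e less charge, signs aside, than at the reactant end of the path. In every 100 steps computed alike whose labelled atoms bear over 0.10 e less charge, signs aside, at the transition state, acetonitrile in the conductor-like model lowers the barrier in 30, raises it in 35 and leaves it about the same in 35: this step belongs to the 35 with about the same barrier; in SMD acetonitrile leaves this step's barrier about the same.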